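Start with the ring of five atoms where the bonds change, and read it straight from the drawing: `CS(=O)(=O)[N:6]=[N+:2]=[N-:9].NC(=O)[CH:5]=[CH2:8]>>CS(=O)(=O)[N:6]1[N:2]=[N:9][C@@H:5](C(N)=O)[CH2:8]1`. Follow the labels round. N6, N2 and N9 belong to one molecule, and N6 carries the methylsulfonyl group. C5 and C8 belong to the other, and C5 carries the amide group. Now you can see what must happen: N6-C8 forms, N9-C5 forms, C8-C5 drops to a single bond and N6-N2 drops to a single bond. The step drawn here, read from left to right, is a 1,3-dipolar cycloaddition of an azide to an alkene.

So how high is the barrier? And when you quote it, which number do you mean? One saddle point can carry several, all of them correct, so let us fix the convention. Energies are given in electronic energy at ωB97M-V/def2-TZVP//B3LYP-D3(BJ)/def2-SVP in the gas phase and a barrier is counted from the separated molecules, unless something else is named. On that footing, the calculation gives a 14.6 kcal/mol barrier at ωB97M-V/def2-TZVP//B3LYP-D3(BJ)/def2-SVP in the gas phase, in electronic energy, above the separated molecules.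

Now climb the ladder of energies, one kind at a time. Next stands a 16.1 kcal/mol barrier at ωB97M-V/def2-TZVP//B3LYP-D3(BJ)/def2-SVP in the gas phase, in electronic energy with zero-point energy, above the separated molecules. You can also read this rung as a shift: at B3LYP-D3(BJ)/def2-SVP in the gas phase, electronic energy with zero-point energy in place of electronic energy raises the barrier, counted from the separated molecules, by 1.5 kcal/mol.

What about enthalpy? The enthalpy of activation is the heat content of the saddle point minus that of the separated molecules, with zero-point and thermal motion counted in. For this step you get a 15.3 kcal/mol barrier at ωB97M-V/def2-TZVP//B3LYP-D3(BJ)/def2-SVP in the gas phase, in enthalpy, above the separated molecules. As a shift, at B3LYP-D3(BJ)/def2-SVP in the gas phase, enthalpy in place of electronic energy moves the barrier, counted from the separated molecules, by 0.7 kcal/mol: the two values count as about the same.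

And free energy? The first figure to note is a 29.9 kcal/mol barrier at ωB97M-V/def2-TZVP//B3LYP-D3(BJ)/def2-SVP in the gas phase, in free energy (harmonic, 1 atm), above the separated molecules. Treat the low modes differently and you have a 30.1 kcal/mol barrier at ωB97M-V/def2-TZVP//B3LYP-D3(BJ)/def2-SVP in the gas phase, in free energy (low modes after Grimme, 1 atm), above the separated molecules. Now change the standard state. The harmonic treatment then comes to a 28.1 kcal/mol barrier at ωB97M-V/def2-TZVP//B3LYP-D3(BJ)/def2-SVP in the gas phase, in free energy (harmonic, 1 M), above the separated molecules. The low-mode treatment comes to a 28.2 kcal/mol barrier at ωB97M-V/def2-TZVP//B3LYP-D3(BJ)/def2-SVP in the gas phase, in free energy (low modes after Grimme, 1 M), above the separated molecules.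

What happens if you keep the geometries and change only the level? Here are the levels side by side: the barrier in electronic energy above the separated molecules in the gas phase, always with the saddle point and the minima on both sides as optimised at B3LYP-D3(BJ)/def2-SVP, comes to 6.9 kcal/mol at B3LYP-D3(BJ)/def2-SVP, 12.1 kcal/mol at B3LYP-D3(BJ)/def2-TZVP, 6.9 kcal/mol at PBE0-D3(BJ)/def2-SVP, 16.8 kcal/mol at ωB97X-D/def2-TZVP and 14.6 kcal/mol at ωB97M-V/def2-TZVP. Go through them one at a time, with the geometry's own level as your reference. Set against B3LYP-D3(BJ)/def2-SVP, B3LYP-D3(BJ)/def2-TZVP//B3LYP-D3(BJ)/def2-SVP raises the barrier, counted from the separated molecules, by 5.2 kcal/mol; both barriers are in electronic energy in the gas phase. Then, set against B3LYP-D3(BJ)/def2-SVP, PBE0-D3(BJ)/def2-SVP//B3LYP-D3(BJ)/def2-SVP moves the barrier, counted from the separated molecules, by 0.0 kcal/mol: the two values count as about the same; both barriers are in electronic energy in the gas phase. Finally, set against B3LYP-D3(BJ)/def2-SVP, ωB97X-D/def2-TZVP//B3LYP-D3(BJ)/def2-SVP raises the barrier, counted from the separated molecules, by 9.9 kcal/mol; both barriers are in electronic energy in the gas phase.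

Where does the step lead? It leads to the closed ring, `CS(=O)(=O)N1C[C@H](C(N)=O)N=N1`. Its formation comes with a -18.2 kcal/mol reaction energy at B3LYP-D3(BJ)/def2-SVP in the gas phase, in electronic energy, between the minima at the two ends of the path. The step closes with a -23.3 kcal/mol reaction energy at ωB97M-V/def2-TZVP//B3LYP-D3(BJ)/def2-SVP in the gas phase, in electronic energy, between the minima at the two ends of the path.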